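`O=C[N:6]1[O:8][CH2:1]1`

C1-O8 has to break. That is the only bond that goes as drawn. Beside it, C1-N6 rises to a double bond. I start from that list and from the two structures.

The reactant is `O=C[N:6]1[O:8][CH2:1]1`. I read it atom by atom. N6, O8 and C1 make a ring of three atoms. N6 also carries the formyl group, outside the ring. C1 is a methylene carbon, bonded to N6 and to O8.

The product is `O=C[N+:6]([O-:8])=[CH2:1]`. The ring is gone. N6 keeps the formyl group and now has a formal positive charge. O8 hangs on N6 alone and has a formal negative charge. C1 is a methylene end, doubly bonded to N6. Nothing enters and nothing leaves, so this is a ring opening within one molecule.

Now my questions. How long is C1-O8 at points along the way, and what does each point cost? Where on the path does the transition state lie? How high is the barrier? Does the path run through in one go?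

I need two conventions in place. For the bonds, by bond order is meant the Wiberg bond order in the IAO basis. For the cost, energies are given in electronic energy at B3LYP-D3(BJ)/def2-SVP in the gas phase, unless something else is named, and a barrier is counted from the minimum at the reactant end of the path.

I take the overall shape as a starting fact: the path runs in one stage. There is one saddle point to find, then.

I walk from the reactant end. The thing to watch is the gap between the methylene carbon and the oxygen. In the calculation, at 24% of the stretch of the path in which the bonds change the electronic energy at B3LYP-D3(BJ)/def2-SVP in the gas phase is 12.3 kcal/mol above the minimum at the reactant end of the path, with C1-O8 at 1.61 Å (bond order 0.88).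

What to look at next is the point where the breaking bond is midway through its change. The computed bond orders say that C1-O8 reaches half of its change at 72% of the stretch of the path in which the bonds change.

Now the top. Where does it stand on this stretch? The saddle point is located, and the transition state comes at 81% of that stretch. The reacting atoms there form a ring of three atoms, the same N6, O8 and C1 as in the reactant. As for its character, judged by how far the bond changes have come, the transition state is late.

How high is it? The climb comes out as a 35.3 kcal/mol barrier in electronic energy above the minimum at the reactant end of the path at B3LYP-D3(BJ)/def2-SVP in the gas phase. A second energy on the same geometries yields a 40.6 kcal/mol barrier in electronic energy above the minimum at the reactant end of the path at ωB97M-V/def2-TZVP//B3LYP-D3(BJ)/def2-SVP in the gas phase.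

One stop is left, past the top, close to the end of the stretch. I look again at the carbon and the oxygen that used to share a bond. On the product side, at 99% of the stretch of the path in which the bonds change the electronic energy at B3LYP-D3(BJ)/def2-SVP in the gas phase is 30.6 kcal/mol above the minimum at the reactant end of the path, with C1-O8 at 2.03 Å (bond order 0.45).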